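A: On seeing the structures the forecaster thought of a single event.

B: Which structures?

A: This step: `COC[C@:6]1(C)[CH:2]=[CH:9][CH2:3][S:8]1(=O)=O>>COC/[C:6](C)=[CH:2]/[CH:9]=[CH2:3].O=[S:8]=O`. As drawn, from left to right, this step is a cheletropic loss of sulfur dioxide from a 3-sulfolene to a diene.

B: Read the drawing for me before we come to any numbers. What has to change?

A: The ring has five atoms: C6, C2, C9, C3 and S8, with two oxygens on the sulfur. C6-S8 and C3-S8 break, and the sulfur leaves with its oxygens as a separate molecule. C6-C2 and C9-C3 rise to double bonds, while C2-C9 drops to a single bond.

B: Are the two carbons at sulfur alike?

A: C3 is a plain methylene. C6 carries a methyl group and a methoxymethyl group.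

B: What did the forecaster make of that difference?

A: The forecaster reasoned that both carbon-sulfur bonds would break in one transition state. It judged the bond to the tertiary carbon to be the weaker one. The forecaster argued that C6 should also better carry the partial positive character developing there. It expected C6-S8 to stretch more than C3-S8 at the transition state.

B: And the look of that transition state?

A: The forecaster pictured the diene largely formed and both bonds substantially broken, with the fragments still unseparated. It concluded that the transition state would be central.

B: How did it reach a height?

A: The forecaster reasoned from the heating it expected this family of steps to need. It also expected the two groups on C6 to take a little off the barrier.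

B: Then to the calculation. What are the two bonds like in the ring?

A: The computed ring has a C6-S8 distance of 1.89 Å at the reactant end of the path and a C3-S8 distance of 1.84 Å.

B: What kind of path leads away from there?

A: The path has a single stage. Its saddle point carries a single imaginary frequency of 323i cm-1.

B: How long is C6-S8 up there?

A: The optimised structure has a C6-S8 distance of 2.36 Å at the transition state. The forecast of 2.55 Å for C6-S8 came out 0.19 Å too long.

B: And C3-S8?

A: The optimised structure has a C3-S8 distance of 2.37 Å. For this bond, the forecast of 2.30 Å for C3-S8 came out 0.07 Å too short, which counts as a hit.

B: How do the two compare, and how do they move?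

A: C6-S8 at the transition state, 2.36 Å, and C3-S8, 2.37 Å, are about the same. Along the path C3-S8 and C6-S8 change together. Of the stretching of the two breaking bonds in the imaginary mode, C6-S8 makes up 40%.

B: How far has the whole change come by then?

A: Here charges are IAO charges and bond orders are Wiberg bond orders in the IAO basis, at B3LYP-D3(BJ)/def2-SVP. Sulfur goes from 1.87 e on S8 at the reactant end of the path to 1.49 e on S8 at the transition state. The two bonds to it show a C6-S8 bond order of 0.30 and a C3-S8 bond order of 0.32. The carbon chain shows a C6-C2 bond order of 1.33, a C9-C3 bond order of 1.40 and a C2-C9 bond order of 1.50. The two breaking bonds have made 57% of their change in bond order on average, and the calculation adds a synchronicity of 0.99 at the transition state. The blind forecast that the transition state would be central holds: the saddle point is central.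

B: Now the energies. What is the convention, and where do the two sides end up?

A: The level is ωB97X-D/def2-TZVP//B3LYP-D3(BJ)/def2-SVP in the gas phase and the energies are given in free energy (low modes after Grimme, 1 atm), unless something else is named; a barrier is counted from the reactant at its lowest located minimum. Across the step the calculation gives a reaction energy of -2.3 kcal/mol in free energy (low modes after Grimme, 1 atm) between the separate, relaxed molecules of the two sides at ωB97X-D/def2-TZVP//B3LYP-D3(BJ)/def2-SVP in the gas phase.

B: Does a surrounding medium move the barrier?

A: Going from the gas phase to the SMD (solvation model based on density) continuum model of acetonitrile at B3LYP-D3(BJ)/def2-SVP, in electronic energy, moves the barrier, counted from the reactant at its lowest located minimum, by 0.1 kcal/mol, which counts as about the same. Likewise, going from the gas phase to the SMD (solvation model based on density) continuum model of toluene at B3LYP-D3(BJ)/def2-SVP, in electronic energy, moves the barrier, counted from the reactant at its lowest located minimum, by 0.1 kcal/mol, which counts as about the same.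

B: How high is the barrier itself?

A: The barrier in free energy (low modes after Grimme, 1 atm) above the reactant at its lowest located minimum in the gas phase, always with the saddle point and the minima on both sides as optimised at B3LYP-D3(BJ)/def2-SVP, comes to 20.6 kcal/mol at B3LYP-D3(BJ)/def2-SVP, 22.8 kcal/mol at B3LYP-D3(BJ)/6-31G(d), 24.1 kcal/mol at B3LYP-D3(BJ)/def2-TZVP, 29.5 kcal/mol at M06-2X/6-311+G(d,p) and 33.3 kcal/mol at ωB97X-D/def2-TZVP. The blind forecast of 30.0 kcal/mol for the barrier in free energy (low modes after Grimme, 1 atm) above the reactant at its lowest located minimum at ωB97X-D/def2-TZVP//B3LYP-D3(BJ)/def2-SVP in the gas phase came out 3.3 kcal/mol too low.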